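Question: for the addition of `[O-:5][N+:3]#[C:2]Br` to `[CH2:7]=[CH:8]COC`, follow the changing bonds along the computed path and say where the transition state lies and how high the barrier is.

The bonds change within a ring of five atoms: C2, N3 and O5 from the first partner, C7 and C8 from the alkene. In labelled form the reaction is `Br[C:2]#[N+:3][O-:5].COC[CH:8]=[CH2:7]>>COC[C@H:8]1[C:2](Br)=[N:3][O:5][CH2:7]1`. In `Br[C:2]#[N+:3][O-:5]` the bromine sits on C2, which is drawn with a triple bond to N3, and N3 carries a formal positive charge beside the formal negative charge on O5. In `COC[CH:8]=[CH2:7]` the methoxymethyl group sits on C8, and C7 is the methylene end of the double bond. Two bonds form: C2-C8 is a new bond between the two carbons, and O5-C7 is a new bond from the oxygen to the methylene end. Inside the ring, C2-N3 drops to a double bond and C8-C7 drops to a single bond. The product `COC[C@@H:8]1[CH2:7][O:5][N:3]=[C:2]1Br` has its bromine on C2 still, next to the carbon that bears the methoxymethyl group.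

Three questions are open. Do the bonds change in one go or in separate stages? Where on the path does the transition state come? How high is the barrier?

Two conventions are needed for the walk along the path. Throughout, by bond order is meant the Wiberg bond order in the IAO basis. For the energies, what follows is electronic energy at B3LYP-D3(BJ)/def2-SVP in the gas phase wherever nothing else is named, with each barrier counted from the complex of the two partners.

The place to look at the reactant end is the pair of gaps that have to close, from C2 to C8 and from O5 to C7. In the calculation, at 2% of the stretch of the path in which the bonds change the electronic energy at B3LYP-D3(BJ)/def2-SVP in the gas phase is 8.1 kcal/mol above the complex of the two partners, with C2-C8 at 2.64 Å (bond order 0.05), O5-C7 at 2.60 Å (0.06).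

Next comes the manner of the change. The computed path shows that along the path the bonds change in one stage. For each new bond there is a midpoint to note: C2-C8 reaches half of its change at 50% of the stretch of the path in which the bonds change, and O5-C7 reaches half of its change at 55% of that stretch.

Now the top of the profile. On this path the transition state comes at 33% of that stretch, and judged by how far the bond changes have come, the transition state is early. The same two gaps are worth reading at that very place, where at 33% of the stretch of the path in which the bonds change the electronic energy at B3LYP-D3(BJ)/def2-SVP in the gas phase is 12.8 kcal/mol above the complex of the two partners, with C2-C8 at 2.28 Å (bond order 0.26), O5-C7 at 2.32 Å (0.22).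

The height of the climb is then settled. The optimised saddle point gives a barrier in electronic energy above the complex of the two partners at B3LYP-D3(BJ)/def2-SVP in the gas phase that comes to 12.8 kcal/mol. A second energy on the same geometries yields a barrier in electronic energy above the complex of the two partners at ωB97M-V/def2-TZVP//B3LYP-D3(BJ)/def2-SVP in the gas phase that comes to 16.0 kcal/mol.

What remains is the product end, where the five atoms are joined into the ring of the product and the two new bonds can be read once again. There, at 98% of the stretch of the path in which the bonds change the electronic energy at B3LYP-D3(BJ)/def2-SVP in the gas phase is 31.4 kcal/mol below the complex of the two partners, with C2-C8 at 1.60 Å (bond order 0.94), O5-C7 at 1.61 Å (0.86).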